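The reactant `C[C@:2]1(O)[CH2:1][CH2:7][O:4]1` is a four-membered ring made of C2, O4, C7 and C1. C2 carries a methyl group and a hydroxyl group besides its two ring bonds, one to the ring oxygen O4 and one to the methylene carbon C1. C7 and C1 are plain methylene carbons, joined to each other; C7 is also bonded to O4. With labels the step is written `C[C@@:2]1(O)[O:4][CH2:7][CH2:1]1>>C[C:2](O)=[O:4].[CH2:7]=[CH2:1]`. Across the ring, C2-C1 breaks and C7-O4 breaks. What remains of the ring are two pairs of atoms: C2-O4 rises to a double bond in `CC(=O)O`, and C7-C1 rises to a double bond in `C=C`. The reacting atoms form a ring of four atoms at the saddle point.

What would one expect from these structures alone? A forecaster reasoned that the two oxygen atoms on C2 should support positive charge growing at that carbon. It reasoned that stretching the carbon-carbon ring bond would therefore be the cheaper way to begin. The alternative was thought to be costly, since it would put positive charge on a bare primary methylene carbon and negative charge on the ring oxygen. The forecaster concluded that the carbon-carbon bond would change before the carbon-oxygen bond. No intermediate was expected, so the path should pass through a single transition state. The forecaster argued that the drive toward the carbonyl group should keep the saddle point from coming late, and it reasoned that cleaving a carbon-carbon bond with scant help from the second bond would keep it from coming early. For the height, the forecaster judged that opening such a ring would be costly but that the oxygen substituents on C2 should bring the cost down.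

Two conventions are needed for following the path itself. For the energies, what follows is electronic energy at B3LYP-D3(BJ)/def2-SVP in the gas phase wherever nothing else is named, with each barrier counted from the minimum at the reactant end of the path. For the electronic descriptors, the charges are IAO charges and the bond orders are of Wiberg's kind, in the IAO basis.

The place to look near the reactant end is the pair of ring bonds that are to be cleaved. In the calculation, 5% into the stretch of the path in which the bonds change, the electronic energy at B3LYP-D3(BJ)/def2-SVP in the gas phase stands at 11.4 kcal/mol above the minimum at the reactant end of the path; C2-C1 is 1.70 Å long (bond order 0.89), C7-O4 is 1.57 Å long (0.89). From here the same two bonds are followed toward the saddle point, and the question is where each passes the midpoint of its change. The computed path shows that C2-C1 reaches half of its change at 57% of the stretch of the path in which the bonds change, and C7-O4 reaches half of its change at 57% of that stretch. Concerning the sequence, the blind forecast that C2-C1 would change before C7-O4 along the path does not hold: along the path C7-O4 and C2-C1 change together. The forecast that the path would run in one stage holds: along the path the bonds change in one stage.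

Where does the top of the profile lie? According to the calculation, the transition state comes at 62% of the stretch of the path in which the bonds change. On the matter of its position, the blind forecast that the transition state would be central holds: judged by how far the bond changes have come, the transition state is central.

How high is it? The path's own level yields a 51.7 kcal/mol barrier in electronic energy above the minimum at the reactant end of the path at B3LYP-D3(BJ)/def2-SVP in the gas phase. A single-point evaluation on the same geometries gives a 54.6 kcal/mol barrier in electronic energy above the minimum at the reactant end of the path at ωB97M-V/def2-TZVP//B3LYP-D3(BJ)/def2-SVP in the gas phase. As to the height, the blind forecast of 42.0 kcal/mol for the barrier in electronic energy above the minimum at the reactant end of the path at B3LYP-D3(BJ)/def2-SVP in the gas phase lies 9.7 kcal/mol under the calculated value.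

Beyond the saddle point, the thing to inspect is what is left between the two fragments near the product end: 97% into the stretch of the path in which the bonds change, the electronic energy at B3LYP-D3(BJ)/def2-SVP in the gas phase stands at 30.3 kcal/mol above the minimum at the reactant end of the path; C2-C1 is 2.29 Å long (bond order 0.05), C7-O4 is 2.11 Å long (0.06).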